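Consider the rearrangement `N[C:5](=[O:7])[NH:8][CH2:3]O>>[H]/[N:8]=[C:5](/N)[O:7][CH2:3]O`, in which the hydroxymethyl carbon C3 changes its partner within one molecule. How high is the barrier above the reactant, and what is the reaction energy? The energies are electronic energies at B3LYP-D3/TZVP in the gas phase, each side as the set optimised it: the energies and the saddle point come from the RGD1 data set, which assigned the saddle point to this reaction with a trained classifier and reports no path followed from it at a DFT level. Ours are the bond orders (Wiberg, IAO basis) and the IAO charges, at B3LYP-D3(BJ)/def2-SVP on the set's geometries.

Which bonds change? In the reactant C3 is bonded to N8, and N8 is bonded to the carbonyl carbon C5, which carries O7 by a double bond. In the product C3 is bonded to O7. So C3-O7 forms and C3-N8 breaks. As drawn, C5-O7 drops to a single bond and N8-C5 rises to a double bond.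

What shape does the saddle point have? The reacting atoms C3, N8, C5 and O7 form a ring of four atoms, with C3 held between N8 and O7. How long are its two contacts there? The optimised structure has C3-O7 at 2.16 Å and C3-N8 at 2.38 Å at the transition state.

How far has each of the two bonds at C3 changed in this picture? On their shares: C3-N8 has made 76% of its change in bond order, and C3-O7 has made 32% of its change in bond order. Where does that place the saddle point between the two sides? By the mean share, on average the two forming and breaking bonds stand at 54% of their change in bond order, and this is a central transition state.

What do the other two ring bonds look like at the saddle point? The computed values are a bond order of 1.51 for N8-C5 at the transition state and a bond order of 1.30 for C5-O7.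

How high is the climb? The calculation finds a barrier of 65.2 kcal/mol above the reactant.

Where does the product stand in energy? The step comes with an 18.1 kcal/mol reaction energy.

What does the way back cost? For the back reaction there is a reverse barrier above the product that comes to 47.1 kcal/mol.

The answer: a barrier of 65.2 kcal/mol above the reactant at B3LYP-D3/TZVP; a reaction energy of 18.1 kcal/mol at B3LYP-D3/TZVP.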